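The bonds to be broken and the bonds to be made double are all in `N[C@@H:8]1[C:9](=O)[O:3][CH2:4]1>>[O:3]=[CH2:4].N[CH:8]=[C:9]=O`: C8-C4 and O3-C9 break, while C8-C9 and C4-O3 each rise to a double bond. The steps classed with this one are steps that start from one molecule, taken from two public data sets and computed anew; they share one pattern of bonds with it: a carbon-carbon bond breaks, a carbon-oxygen bond breaks, a carbon-carbon single bond becomes a double bond and a carbon-oxygen single bond becomes a double bond. The class takes in which changing bonds share an atom and leaves out all else in a structure; in size the members go up to 9 non-hydrogen atoms. The reactant, `N[C@H:8]1[CH2:4][O:3][C:9]1=O`, is a lactone with a four-membered ring, and the ring runs C8, C9, O3, C4 and back to C8. C8 is a stereocentre and bears the amino group and one hydrogen. C9 is the carbonyl carbon of the ester group, with its carbonyl oxygen outside the ring and its single bond to the ring oxygen, O3. C4 is a methylene carbon between O3 and C8. The two bonds that break, C8-C4 and O3-C9, are opposite sides of the ring and share no atom; C8-C9 and C4-O3 are the remaining two sides. One molecule goes in and two come out: formaldehyde, `[CH2:4]=[O:3]`, in which C4 is now a carbonyl carbon, and aminoketene, `N[CH:8]=[C:9]=O`, in which C9 bears two double bonds, C8 is a doubly bonded carbon, and the stereocentre of the reactant is gone. At the saddle point the reacting atoms form a ring of four atoms. Electronic energies in the gas phase, barriers from the minimum at the reactant end of the path; both levels on geometries from B3LYP-D3(BJ)/def2-SVP. At M06-2X/def2-TZVP this step's barrier is 58.0 kcal/mol, at ωB97M-V/def2-TZVP 58.7 kcal/mol: a move by +0.7 kcal/mol. The 99 steps of its class computed alike show -0.9 kcal/mol in the median for that change, eight of ten between -1.5 kcal/mol and +0.7 kcal/mol: this step lies at the upper edge of that span. Here the allowance outweighs the class's median move, -0.9 kcal/mol; the barrier at ωB97M-V/def2-TZVP of a next step computed alike is estimated by its barrier at M06-2X/def2-TZVP with the class's median added, give or take 1.6 kcal/mol: in the class itself that held for eight of ten or more of the steps. 0.7 kcal/mol is this step's miss with nothing added, 1.6 kcal/mol its miss with the median added (58.0 kcal/mol gives 57.1 kcal/mol, against 58.7 kcal/mol at ωB97M-V/def2-TZVP); the second is within the allowance; for this one step adding the median widens the miss. This step is itself among the 99 steps counted.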